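`C1C[N+:7]([O-:9])=[CH:6]C1.FC[C:5]#[CH:2]>>FC[C:5]1=[CH:2][O:9][N:7]2CCC[C@H:6]21`

`C1C[N+:7]([O-:9])=[CH:6]C1.c1coc(C[C:5]#[CH:2])n1>>c1coc(C[C:5]2=[CH:2][O:9][N:7]3CCC[C@@H:6]32)n1`

One class holds both reactions shown: taken from left to right as drawn, either one is a 1,3-dipolar cycloaddition of a nitrone to an alkyne.

The single change between the two structures lies in the alkyne: the fluoro member has a fluorine atom where the oxazol-2-yl member has an oxazol-2-yl ring, bonded through the ring carbon between its nitrogen and oxygen. On the left-hand side of each reaction stand two molecules. One is the same cyclic nitrone in both, a five-membered ring in which N7 carries O9 and a double bond to C6, with a formal positive charge on N7 and a formal negative charge on O9. The other is a terminal alkyne, with hydrogen on C2 and a methylene carbon on C5. On the right-hand side stands one neutral molecule of two fused five-membered rings sharing C6 and N7; the new ring runs through C6, C5, C2, O9 and N7. In both reactions C6-C5 and O9-C2 are new bonds and no drawn bond is lost; C6-N7 drops to a single bond, and C5-C2 is a double bond where the left-hand side has a triple bond. The changed group stands on the methylene carbon on either side of the reaction: bonded to that carbon, it sits one atom away from C5, an atom whose bonds change.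

The same structures, those optimised at B3LYP-D3(BJ)/def2-SVP, are used at both levels; either member's reaction energy is a difference between the separate, relaxed molecules of the two sides: right-hand side less left-hand side; the reaction energies compared are electronic ones, for the gas phase; lower means further towards the negative; at 1.0 kcal/mol or less apart, two reaction energies are too close to call. The fluoro member has a reaction energy of -47.0 kcal/mol at B3LYP/def2-SVP, the oxazol-2-yl member one of -42.8 kcal/mol; the fluoro member's reaction energy is the lower of the two, by 4.2 kcal/mol. For the reaction energy at B3LYP-D3(BJ)/def2-SVP the calculation returns -53.7 kcal/mol for the fluoro member and -51.6 kcal/mol for the oxazol-2-yl member; the two differ by 2.1 kcal/mol, with the fluoro member the lower. The difference, the oxazol-2-yl member's reaction energy less the fluoro member's, is itself a reaction energy: that of a formal exchange, the oxazol-2-yl member's reaction run forwards and the fluoro member's run backwards. As the level changes, the fluoro member's reaction energy shifts by -6.7 kcal/mol, the oxazol-2-yl member's by -8.8 kcal/mol; with its sign, the difference is +4.2 kcal/mol before and +2.1 kcal/mol after the change, 2.1 kcal/mol apart. The count for this class covers 301 pairs built from 307 reactions: the median shift of a reaction energy is 6.6 kcal/mol in size, the median change of a difference 0.6 kcal/mol; eight in ten differences change by 1.3 kcal/mol or less; 211 pairs can be ranked at B3LYP/def2-SVP, and at B3LYP-D3(BJ)/def2-SVP the ranking is unchanged in 178, reversed in none and lost, as too close, in 33; that count includes this pair. On a further pair from this class, the difference at B3LYP-D3(BJ)/def2-SVP can be put equal to the one at B3LYP/def2-SVP, a rule that is off by 1.3 kcal/mol or less eight times out of ten; the lower member stays the lower in 178 of 211 pairs that can be ranked; one reaction energy alone shifts by 6.6 kcal/mol in the median, at least double the 0.6 kcal/mol of a difference; the accuracy of either level is not what these counts test. Carried over unchanged, this pair's difference would be off by 2.1 kcal/mol, outside the 1.3 kcal/mol allowed; at B3LYP/def2-SVP as at B3LYP-D3(BJ)/def2-SVP, the lower reaction energy belongs to the fluoro member.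

How often such an estimate holds was counted on some computed cases of the class; for further cases it may hold less often.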